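The question asks, for the step `C[C:5]#[N+:4][S-:2].FC(F)(F)[C:9]#[CH:8]>>C[c:5]1[n:4][s:2][cH:8][c:9]1C(F)(F)F`, how high the barrier stands, how long C5-C9 and S2-C8 are at the transition state, and where on the path that transition state lies.

Seeing the two structures, the forecaster judged the molecule with the sulfur end to be an intrinsically reactive dipole. It reasoned that the trifluoromethyl group would draw electron density out of the triple bond and speed the addition. The forecaster inferred its barrier from that pairing of an activated alkyne with a reactive dipole. The forecaster reasoned that the stabilised ring of the product should make the step strongly exothermic, and that the transition state should therefore come early, with both forming bonds long relative to their final values. It argued that carbon-carbon bonds should form over shorter separations than carbon-sulfur bonds, and that the larger, more diffuse sulfur should leave C5-C9 the shorter distance and S2-C8 the longer one.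

As drawn, from left to right, this step is a 1,3-dipolar cycloaddition of a nitrile sulfide to an alkyne.

Partner A is `C[C:5]#[N+:4][S-:2]`, which bears S2, N4 and C5, and partner B is `[CH:8]#[C:9]C(F)(F)F`, which bears C8 and C9. Partner A runs from the methyl group through C5 and N4 to S2, with a triple bond between C5 and N4, a formal positive charge on N4 and a formal negative charge on S2. Partner B has a triple bond between C8 and C9, a hydrogen on C8 and the trifluoromethyl group on C9. Two bonds form, C5-C9 and S2-C8, and they close a ring that also holds N4. Both triple bonds, C5-N4 and C9-C8, end up inside that ring. Along the path the bonds change in one stage.

Now the height of the climb, for which unless something else is named, an energy here is an electronic energy at ωB97M-V/def2-TZVP on geometries from B3LYP-D3(BJ)/def2-SVP in the gas phase, and a barrier is counted from the complex of the two partners. The barrier in electronic energy above the complex of the two partners in the gas phase, always with the saddle point and the minima on both sides as optimised at B3LYP-D3(BJ)/def2-SVP, comes to 9.6 kcal/mol at B3LYP-D3(BJ)/def2-SVP, 9.3 kcal/mol at PBE0-D3(BJ)/def2-TZVP, 12.5 kcal/mol at ωB97X-D/def2-SVP, 13.7 kcal/mol at ωB97X-D/def2-TZVP and 12.1 kcal/mol at ωB97M-V/def2-TZVP. The blind forecast of 11.0 kcal/mol for the barrier in electronic energy above the complex of the two partners at ωB97M-V/def2-TZVP//B3LYP-D3(BJ)/def2-SVP in the gas phase came out 1.1 kcal/mol too low, which counts as a hit. The step as a whole comes to a reaction energy of -86.5 kcal/mol in electronic energy between the minima at the two ends of the path at ωB97M-V/def2-TZVP//B3LYP-D3(BJ)/def2-SVP in the gas phase.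

The cost of reshaping the two molecules comes next. The electronic distortion energy of partner B at B3LYP-D3(BJ)/def2-SVP in the gas phase, 8.9 kcal/mol, is smaller than that of partner A, 10.1 kcal/mol. Against it stands an electronic interaction energy of -17.7 kcal/mol between the two distorted partners at the transition state at B3LYP-D3(BJ)/def2-SVP in the gas phase.

The saddle point itself has a single imaginary frequency of 326i cm-1. Of the stretching of the two forming bonds in the imaginary mode, C5-C9 makes up 75%. The optimised structure has C5-C9 measuring 2.41 Å at the transition state. The forecast of 2.25 Å for C5-C9 came out 0.16 Å too short. On the sulfur side, the same structure has S2-C8 measuring 2.65 Å. The forecast of 2.55 Å for S2-C8 came out 0.10 Å too short, which counts as a hit. The ring closes with C5-C9 measuring 1.44 Å at the product end of the path and S2-C8 measuring 1.72 Å.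

Next comes the bonding itself, where the bond orders are of Wiberg's kind, in the IAO basis and the charges are IAO charges, at B3LYP-D3(BJ)/def2-SVP. The saddle point carries C5-C9 with a bond order of 0.19 at the transition state and S2-C8 with a bond order of 0.26. The two bonds drawn as triple stand at C5-N4 with a bond order of 2.25 and C9-C8 with a bond order of 2.60. Partner A has given up 0.14 e of charge at the transition state, and partner B has taken up 0.14 e of charge at the transition state. S2 carries -0.15 e on S2 at the reactant end of the path and then 0.04 e on S2 at the transition state.

The last question is the position of the saddle point on the path. The two forming bonds show a synchronicity of 0.87 at the transition state. C5-C9 stands at 16% of its change in bond order at the transition state, and S2-C8 stands at 20% of its change in bond order. On average the two forming bonds stand at 18% of their change in bond order. The blind forecast that the transition state would be early holds: the saddle point is early.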